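`O=C1CC[N+:5](=[CH2:7])[N-:8]1.O=[N+]([O-])[CH:9]=[CH2:2]>>O=C1CC[N:5]2[CH2:7][CH2:2][C@@H:9]([N+](=O)[O-])[N:8]12`

`O=C1CC[N+:5](=[CH2:7])[N-:8]1.C[CH:9]=[CH2:2]>>C[C@@H:9]1[N:8]2C(=O)CC[N:5]2[CH2:7][CH2:2]1`

Taken from left to right as drawn, each of the two reactions is a 1,3-dipolar cycloaddition of an azomethine imine to an alkene.

The one change between the two drawings is the group on C9: the nitro member carries a nitro group there, the methyl member a methyl group. Each left-hand side holds two molecules. One of them is common to both members: a five-membered ring with N5 and N8 side by side, a carbonyl carbon bonded to N8, and a methylene end, C7, double-bonded to N5. N5 carries a positive formal charge and N8 a negative one. The other molecule is an alkene, with C2 as its methylene end and C9 as the carbon that bears the group. Each right-hand side holds one molecule, with two five-membered rings that share N5 and N8. The new ring runs through N5, C7, C2, C9 and N8. Two bonds form, C7-C2 and N8-C9. C7-N5 drops to a single bond, C2-C9 drops to a single bond, and the formal charges on N5 and N8 are gone. On both sides of both reactions the group sits directly on C9, an atom whose bonds change: on the left on an alkene carbon, on the right on a ring carbon bonded to N8.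

Neither the kind of energy nor the level changes: each number is an electronic reaction energy at B3LYP-D3(BJ)/def2-SVP; the four numbers rest on the structures optimised in the gas phase; right-hand side less left-hand side, taken between the separate, relaxed molecules of the two sides: that is either member's reaction energy; reaction energies are ranked with their signs, the more negative being the lower, and not ranked at 1.0 kcal/mol or less apart.

In the gas phase the reaction energy of the nitro member is -46.7 kcal/mol and that of the methyl member -44.6 kcal/mol; the nitro member's reaction energy is the lower of the two, by 2.1 kcal/mol.

For the reaction energy in a conductor-like polarizable continuum model of toluene the calculation returns -42.4 kcal/mol for the nitro member and -41.2 kcal/mol for the methyl member; the difference comes to 1.2 kcal/mol, and the lower value belongs to the nitro member.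

The difference, the methyl member's reaction energy less the nitro member's, is what a formal exchange would cost or give: the methyl member's reaction forwards together with the nitro member's backwards.

On going from the gas phase to the conductor-like model of toluene the reaction energy of the nitro member shifts by +4.3 kcal/mol, the one of the methyl member by +3.4 kcal/mol: the difference goes from +2.1 kcal/mol to +1.2 kcal/mol, a change of 0.9 kcal/mol.

From 303 reactions of this class 288 pairs were formed and counted: a pair's difference changes by a median of 0.4 kcal/mol, against 2.9 kcal/mol for a reaction energy alone, both as sizes; in eight pairs out of ten the change is 0.8 kcal/mol or less; a lower member can be named in the gas phase in 200 pairs: in the conductor-like model of toluene the same member is lower in 184, the other in none, and the call is too close in 16; the pairs counted for the class include this pair.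

Given a further pair from this class, no correction is applied: the difference in the gas phase is taken over in the conductor-like model of toluene, and eight times out of ten that misses by 0.8 kcal/mol or less; of the 200 ranked pairs the ranking survives in 184; a difference changes by 0.4 kcal/mol in the median, a reaction energy on its own shifts by 2.9 kcal/mol: at least twice as much; the counts compare one setting with the other and give no verdict on the continuum model.

For this pair the rule is off by 0.9 kcal/mol, a miss outside the 0.8 kcal/mol that covers eight pairs in ten; the ranking is the same both times: the nitro member lies lower in the gas phase and in the conductor-like model of toluene.

How often such an estimate holds was counted on some computed cases of the class; for further cases it may hold less often.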